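Let us begin with the ring of six atoms in which the bonds change, and put the step on the board: `CC[N+:3](=[CH2:1])[B-:5](F)(F)[CH2:8]/[CH:2]=[CH:4]/C>>CC[N:3]([CH2:1][C@@H:4](C)[CH:2]=[CH2:8])[B:5](F)F`. We walk around it from C1: N3, B5, C8, C2, C4, and back to C1. N3 carries the positive formal charge and B5 the negative one. C1 is a methylene end, double-bonded to N3, and N3 also bears an ethyl group. B5 holds two fluorines and the allyl group through C8. C2 and C4 share the double bond, and C4 bears a methyl group. As drawn, from left to right, this step is a transfer of the allyl group from boron to the imine carbon within the adduct of an allylborane with an imine, over a ring of six, giving an aminoborane. Reading the two sides of the arrow, C4-C1 forms and C8-B5 breaks. C2-C8 rises to a double bond, C4-C2 drops to a single bond, and N3-C1 drops to a single bond. At the saddle point these six atoms lie in a chair.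

Now the questions for the board. How high does this saddle point stand above the reactant? And when we say "the barrier", which number do we mean, given that one saddle point can be quoted in several kinds of energy?

We need a convention before any value: energies are given in electronic energy at ωB97M-V/def2-TZVP//B3LYP-D3(BJ)/def2-SVP in the gas phase and a barrier is counted from the reactant at its lowest located minimum, unless something else is named. We start from the bare electronic energy, and the calculation gives a barrier of 8.7 kcal/mol in electronic energy above the reactant at its lowest located minimum at ωB97M-V/def2-TZVP//B3LYP-D3(BJ)/def2-SVP in the gas phase. Zero-point energy is the next term we bring in, and with it we write a barrier of 8.9 kcal/mol in electronic energy with zero-point energy above the reactant at its lowest located minimum at ωB97M-V/def2-TZVP//B3LYP-D3(BJ)/def2-SVP in the gas phase. At B3LYP-D3(BJ)/def2-SVP in the gas phase, electronic energy with zero-point energy in place of electronic energy moves the barrier, counted from the reactant at its lowest located minimum, by 0.2 kcal/mol: the two values count as about the same. Enthalpy comes next, where we have a barrier of 8.2 kcal/mol in enthalpy above the reactant at its lowest located minimum at ωB97M-V/def2-TZVP//B3LYP-D3(BJ)/def2-SVP in the gas phase. At B3LYP-D3(BJ)/def2-SVP in the gas phase, enthalpy in place of electronic energy moves the barrier, counted from the reactant at its lowest located minimum, by 0.5 kcal/mol: the two values count as about the same.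

Then we turn to free energy. The free energy of activation is the free energy of the saddle point minus that of the reactant, each with its thermal and entropy terms included. Taking the harmonic treatment, we write down a barrier of 10.2 kcal/mol in free energy (harmonic, 1 atm) above the reactant at its lowest located minimum at ωB97M-V/def2-TZVP//B3LYP-D3(BJ)/def2-SVP in the gas phase. At B3LYP-D3(BJ)/def2-SVP in the gas phase, free energy (harmonic, 1 atm) in place of electronic energy raises the barrier, counted from the reactant at its lowest located minimum, by 1.5 kcal/mol. The low modes are the next thing to treat differently, and the treatment after Grimme leaves us with a barrier of 9.9 kcal/mol in free energy (low modes after Grimme, 1 atm) above the reactant at its lowest located minimum at ωB97M-V/def2-TZVP//B3LYP-D3(BJ)/def2-SVP in the gas phase. Last comes the standard state, which we move from atmosphere to molar. In the harmonic treatment we then have a barrier of 10.2 kcal/mol in free energy (harmonic, 1 M) above the reactant at its lowest located minimum at ωB97M-V/def2-TZVP//B3LYP-D3(BJ)/def2-SVP in the gas phase. With the low modes after Grimme we have a barrier of 9.9 kcal/mol in free energy (low modes after Grimme, 1 M) above the reactant at its lowest located minimum at ωB97M-V/def2-TZVP//B3LYP-D3(BJ)/def2-SVP in the gas phase.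

Where does the path end? It ends at the aminoborane `C=C[C@H](C)CN(CC)B(F)F`. The step has a -21.4 kcal/mol reaction energy in electronic energy between the minima at the two ends of the path at B3LYP-D3(BJ)/def2-SVP in the gas phase. The step also has a -23.6 kcal/mol reaction energy in electronic energy between the minima at the two ends of the path at ωB97M-V/def2-TZVP//B3LYP-D3(BJ)/def2-SVP in the gas phase.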